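`C[N-:3][N+:6]#[C:8]c1c(F)c(F)c(F)c(F)c1F.CS(=O)(=O)[C:7]#[N:2]`

Take the bonds that have to be made, C8-N2 and N3-C7, and read them off the reaction as drawn: `C[N-:3][N+:6]#[C:8]c1c(F)c(F)c(F)c(F)c1F.CS(=O)(=O)[C:7]#[N:2]>>CS(=O)(=O)[c:7]1[n:3](C)[n:6][c:8](-c2c(F)c(F)c(F)c(F)c2F)[n:2]1`. As drawn, from left to right, this step is a 1,3-dipolar cycloaddition of a nitrile imine to a cyano group.

Start on the left. What do you have in `C[N-:3][N+:6]#[C:8]c1c(F)c(F)c(F)c(F)c1F`? You have a chain of three atoms, N3, N6 and C8. N3 carries a methyl group and the formal negative charge. N6 carries the formal positive charge, and it is joined to N3 by a single bond and to C8 by a triple bond. C8 carries the pentafluorophenyl group, a six-membered carbon ring with fluorine on all five of the ring carbons that are free to take it.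

And the partner, `CS(=O)(=O)[C:7]#[N:2]`? This is methanesulfonyl cyanide. C7 is joined to N2 by a triple bond, and C7 also carries the sulfur of a methylsulfonyl group, a sulfur with two oxygens and a methyl group on it. N2 is the open end of this molecule, with no other atom on it.

Now look at the right side, `C[n:3]1[n:6][c:8](-c2c(F)c(F)c(F)c(F)c2F)[n:2][c:7]1S(C)(=O)=O`. What has become of those atoms? N3, N6, C8, N2 and C7 now make up a triazole, a ring of five atoms, and the two new bonds are what close it. In that ring, N2 stands between C8 and C7, and C7 stands between N2 and N3. What is gone? You lose the triple bonds C8-N6 and N2-C7, each of which is a ring bond in the product, and you lose the two formal charges on N3 and N6.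

Electronic energies in the gas phase are used throughout; a reaction energy is the difference between the separate, relaxed molecules of the two sides; one set of geometries, optimised at B3LYP-D3(BJ)/def2-SVP, serves both levels. This step's reaction energy is -93.4 kcal/mol at M06-2X/def2-TZVP and -96.1 kcal/mol at ωB97M-V/def2-TZVP: the reaction energy shifts by -2.7 kcal/mol. Within the class, over 76 counted steps, the same change of level shifts the reaction energy by -2.8 kcal/mol in the median, by -3.8 kcal/mol to -1.9 kcal/mol in eight of ten; among those counted, this step lies inside that span. On a further step of the class, its reaction energy at M06-2X/def2-TZVP less 2.8 kcal/mol stands for the one at ωB97M-V/def2-TZVP, with a margin of 1.0 kcal/mol, as far as that span reaches from the median; what the margin covers is the shift's spread among the counted steps, not the error of either level. On this step: -93.4 kcal/mol less 2.8 kcal/mol gives -96.2 kcal/mol, where ωB97M-V/def2-TZVP gives -96.1 kcal/mol; the two values lie 0.1 kcal/mol apart, inside the margin; the rule aside, 2.7 kcal/mol separates the value at M06-2X/def2-TZVP from the value at ωB97M-V/def2-TZVP.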